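Two molecules are drawn: methanol, and an imine whose carbon carries a methyl group and a methylene group bound to an aminooxy unit.

`C[OH:5].[H]/N=[C:2](/C)[CH2:9]ON>>NO[CH3:9].[H]/N=[C:2](/C)[O:5]C`

The products are a methyl imidate and the methyl ether of hydroxylamine. Two bonds form, C9-H5 and C2-O5, and two bonds break, O5-H5 and C2-C9; the reacting atoms close a ring of four atoms at the transition state. In the calculation, where the path begins and where it ends, the molecules lie side by side in one complex.

Reactant end of the path, transition state, product end: in that order, the Wiberg orders (IAO basis, at B3LYP-D3(BJ)/def2-SVP) of the bonds that change: C9-H5 0.00, 0.39, 0.96; C2-O5 0.00, 0.35, 1.07; O5-H5 0.87, 0.41, 0.00; C2-C9 0.97, 0.25, 0.00.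

C2-C9 is the carbon-carbon bond joining the imine carbon to the methylene group, and C2-O5 is the new link from that imine carbon to the methanol oxygen; of the bonds that form or break, C2-C9, which breaks, has come furthest at the transition state, 74% of its change in bond order, and C2-O5, which forms, least, 33%. A synchronicity of 1 would mean that the bonds that form or break (C9-H5, C2-O5, O5-H5 and C2-C9) have all gone through the same share of their change in bond order at the transition state; it is 0.82.

In e, and once more in the order reactant end of the path, transition state, product end, the named atoms bear these IAO charges, at B3LYP-D3(BJ)/def2-SVP: H5 0.34, 0.27, 0.13; O5 -0.53, -0.51, -0.33; C2 0.19, 0.33, 0.37; C9 -0.07, -0.27, -0.15.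

C9 is the methylene carbon next to the aminooxy oxygen, the atom that picks up the hydroxyl hydrogen, and of the three places it is at the transition state that C9 is most negative: by 0.20 e against the reactant end of the path, by 0.12 e against the product end. C2 is the imine carbon, double-bonded to nitrogen and carrying the methyl group, and on the way to the transition state C2 has become more positive by 0.14 e: the largest such shift among the named atoms.

Added up over the changing bonds that end at one atom, the Wiberg orders at the reactant end of the path, at the transition state and at the product end come to: C9 (C9-H5 and C2-C9): 0.97, 0.64, 0.96, lowest at the transition state; C2 (C2-O5 and C2-C9): 0.97, 0.60, 1.07, lowest at the transition state. Where a labelled atom with two or more changing bonds is more negative at the transition state than at either end of the path, the sum of these bonds' orders is lowest at the transition state, by 0.10 or more against both ends, in 95 of every 100 such atoms in the steps computed for this set as this one was, neither lowest nor highest by that much in 5, and highest in 0; C9 belongs to the 95 with the lowest sum at the transition state.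

For this exchange at the imine carbon, with the methylene group leaving as a methyl group, the computed climb comes out as a barrier of 80.5 kcal/mol in electronic energy above the separated molecules at ωB97M-V/def2-TZVP//B3LYP-D3(BJ)/def2-SVP in the gas phase.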